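`n1c2[nH]ccc2c([N:8]2[CH2:3][CH2:5][C:7]([CH2:2][CH2:6]2)([CH2:4]N)[CH2:1]c2ccc(Cl)cc2)nc1`

A piperidine ring and a fused pair of rings make up the core of this case: a pyrimidine shares an edge with a pyrrole, whose ring nitrogen still bears its hydrogen, and a pyrimidine carbon bonds directly to the piperidine nitrogen N8. The remaining ring, a benzene bearing chlorine opposite its point of attachment, hangs from the piperidine through the methylene C1. The whole is `n1c2[nH]ccc2c([N:8]2[CH2:3][CH2:5][C:7]([CH2:2][CH2:6]2)([CH2:4]N)[CH2:1]c2ccc(Cl)cc2)nc1`. Across the piperidine from N8 lies the quaternary carbon C7, which holds C1 and also the methylene C4, and C4 ends in a primary amine. C2 and C5 are the ring neighbours of C7, while C6 and C3 flank N8. The step is a piperidine ring leaving its chair. The moving part is the ring C2-C6-N8-C3-C5-C7; the fused rings ride on N8, and both arms ride on C7. Energies and coordinates rest on a neural network potential, OrbMol v2. The drawing leaves several matters open. Which arm on C7 stands along the ring axis at the start, and which points outward? What form does the ring reach once it leaves the chair? Does N8, bonded to an aromatic carbon, change its geometry on the way? How deep is the pucker along the path? What does the passage cost, and does the end lie above the start? In the chair, C4 on C7 is axial and C1 on C7 is equatorial. The path starts from this chair, which need not be the lower one. A chair lies at the start and a boat-like form at the end. The potential aims to copy ωB97M-V/def2-TZVPD. The sum of the three bond angles at N8 is about 355° in the chair, 360° at the transition state and about 355° in the boat-like form. The total pucker of the ring goes from 0.53 Å in the chair to 0.60 Å at the saddle point and to 0.74 Å in the boat-like form. Gas-phase electronic energy is meant, counted from the starting minimum, except where stated. The passage carries a barrier of 4.2 kcal/mol in electronic energy and a barrier of 4.5 kcal/mol in free energy at 298 K, Grimme's treatment of low modes. The path was traced from a single initial conformer. The second minimum sits 1.1 kcal/mol above the first in electronic energy. The boat-like form then faces a return barrier of 3.1 kcal/mol in electronic energy. In free energy at 298 K the end lies at 1.4 kcal/mol against the start. Other ways out of this chair, and the other chair, were not computed.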